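Student: How high is the barrier when a methyl group hops from one nitrogen to the other in `CNCN(C)C`, and what does the transition state look like?

Tutor: Let us begin with what a forecaster thought on seeing only the structures. The forecaster pictured an alkyl shift within one molecule, passing through a cramped four-membered arrangement. It reasoned that the migrating methyl carbon would have to be bonded to both nitrogens from the same side. Such a displacement at a saturated carbon should cost more than an attack from the back. The forecaster judged that the remaining methyl groups would be spectators and would offer no help. From all this it expected a high barrier. For the geometry, the forecaster expected the methyl group to sit roughly midway between the two nitrogens, and it expected both partial bonds to be long. It guessed that the bond to the nitrogen being left would be the shorter of the two, since it thought that breaking at that nitrogen would trail the making of the new bond. Since the methyl group should be shared nearly evenly, the forecaster expected a central transition state.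

Now read the structures yourself before we go to the numbers. The labelled reaction is `C[NH:9][CH2:6][N:8](C)[CH3:5]>>C[N:8]=[CH2:6].C[NH:9][CH3:5]`. In the reactant, the methylene carbon C6 sits between the two nitrogens N8 and N9, and C5 is one of the methyl carbons on N8. The products are the imine `[CH2:6]=[N:8]C` and the amine `C[NH:9][CH3:5]`. To get there, C5-N9 forms, C5-N8 breaks and C6-N9 breaks, while C6-N8 rises to a double bond. At the transition state the reacting atoms N9, C6, N8 and C5 form a ring of four atoms.

Take the new bond to the methyl carbon as the starting point. The optimised saddle point has C5-N9 at 1.99 Å at the transition state, against C5-N9 at 1.45 Å at the product end of the path. The blind forecast of 2.20 Å for C5-N9 at the transition state is 0.21 Å longer than the calculated value. Next comes the bond that the methyl group gives up. It starts with C5-N8 at 1.45 Å at the reactant end of the path, and the saddle point shows C5-N8 at 2.28 Å at the transition state. On this length, the forecast of 2.10 Å for C5-N8 is 0.18 Å shorter than the calculated value. The third bond is that between the methylene carbon and N9, and here the calculation finds C6-N9 at 1.45 Å at the reactant end of the path and C6-N9 at 1.48 Å at the transition state.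

How far has each bond come? A word on the measure is needed: the charges are IAO charges and the bond orders are of Wiberg's kind, in the IAO basis, at B3LYP-D3(BJ)/def2-SVP. By that measure, C5-N9 has made 46% of its change in bond order at the transition state, and C5-N8 has made 60% of its change in bond order. The guess that C5-N8 would be the shorter of the two, with its breaking trailing the making of C5-N9, does not hold at the transition state. For the methylene side, C6-N9 has made 9% of its change in bond order. The bond that becomes the imine double bond shows a C6-N8 bond order of 1.13. As for the sequence, along the path C5-N8 changes before C6-N9, and along the path C6-N9 lags behind C5-N9. The path has a single stage. On average the three forming and breaking bonds stand at 38% of their change in bond order at the transition state. Concerning the place of the saddle point on the path, the blind forecast that the transition state would be central does not hold: the saddle point is early.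

The nitrogens tell of the shift of charge. N8 carries a charge of -0.24 e on N8 at the reactant end of the path and a charge of -0.48 e on N8 at the transition state. N9 carries a charge of -0.39 e on N9 at the reactant end of the path and a charge of -0.21 e on N9 at the transition state.

That leaves your question about the height. The convention stands in front: the level is ωB97M-V/def2-TZVP//B3LYP-D3(BJ)/def2-SVP in the gas phase and the energies are given in electronic energy, unless something else is named; a barrier is counted from the minimum at the reactant end of the path. The products come out with a 16.1 kcal/mol reaction energy in electronic energy between the minima at the two ends of the path at ωB97M-V/def2-TZVP//B3LYP-D3(BJ)/def2-SVP in the gas phase. For the climb itself, one functional yields an 87.3 kcal/mol barrier in electronic energy above the minimum at the reactant end of the path at B3LYP-D3(BJ)/def2-SVP in the gas phase. A second one yields a 92.4 kcal/mol barrier in electronic energy above the minimum at the reactant end of the path at M06-2X/def2-TZVP//B3LYP-D3(BJ)/def2-SVP in the gas phase. The third result is a 90.8 kcal/mol barrier in electronic energy above the minimum at the reactant end of the path at ωB97M-V/def2-TZVP//B3LYP-D3(BJ)/def2-SVP in the gas phase. The blind forecast of 62.0 kcal/mol for the barrier in electronic energy above the minimum at the reactant end of the path at ωB97M-V/def2-TZVP//B3LYP-D3(BJ)/def2-SVP in the gas phase lies 28.8 kcal/mol under the calculated value.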